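Rings before anything else: a methyl-bearing benzene ring reaches through an amine nitrogen to a pyridazinone, whose ring nitrogen carries a methylene link to another benzene ring, and that ring runs through a urea into a piperidine, which in turn holds a morpholine amide. Here is the whole molecule: `c1cc(=O)n(nc1Nc1c(C)cccc1)Cc1cccc([NH:5][C:7]([N:8]2[CH2:6][CH2:1][CH:2]([C:4](N3CCOCC3)=O)[CH2:9][CH2:3]2)=O)c1`. No bond forms or breaks: this is a piperidine ring moving out of its chair. The atoms to follow are C3-C9-C2-C1-C6-N8, with N8 bonded to the urea carbonyl carbon C7 and C2 bonded to the amide carbonyl carbon C4. Geometries and energies were taken from OrbMol v2, a neural network potential.

The forecaster read N8 as a nitrogen pulled toward planarity by the urea carbonyl at C7, which removed some of the torsion a normal chair must overcome and eased the ring's pucker near that atom. On that reading, the ring was expected to leave its chair a little more easily than cyclohexane does, and the twisted form was expected to cost a bit less. The forecaster placed the top of the path at a half-chair-like geometry, with the eclipsing falling mainly on the carbon segment around C9-C2 and C2-C1. The morpholine amide at C4 was given only a small penalty, as it could take a pseudo-equatorial site in the twist-boat and lose only some staggering around C2. The urea arm's pressure on the hydrogens at C3 and C6 was judged partly relieved or unchanged on twisting, and the aryl and pyridazinone parts were treated as remote spectators. A contact between the urea hydrogen on N5 and the amide carbonyl looked hard to reach across the ring, even with a boat bringing C4 and N8 closer, and it earned only slight stabilisation. From these reasons the forecaster committed to figures for the barrier and the end form.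

Now the calculation. From the chair the ring moves to a boat-like form. In the chair, C4 on C2 is equatorial. What does the exit from the chair cost? Gas-phase electronic energy is meant, counted from the first minimum, except where stated. The path passes through a saddle point 5.4 kcal/mol above the start in electronic energy. A single starting conformer lies behind the barrier. The guess for the barrier in electronic energy, 9.5 kcal/mol, lay 4.1 kcal/mol too high. The ring's puckering amplitude reads 0.62 Å at the saddle, against 0.56 Å in the chair and 0.75 Å in the boat-like form. At the saddle point the departure from flat about C7-N8 comes to about 10°. Next comes the bookkeeping on the end form. Counted from the start, the final form is 2.6 kcal/mol higher in electronic energy. The guess of 4.5 kcal/mol for end minus start in electronic energy lay 1.9 kcal/mol too high. The potential approximates ωB97M-V in def2-TZVPD. The boat-like form sits behind a barrier of 2.8 kcal/mol in electronic energy for the way back. Adding the vibrations gives 5.7 kcal/mol as the free energy of activation at 298 K (low modes after Grimme). In free energy at 298 K, the end minus the start is 2.4 kcal/mol. Other ways out of this chair, and the other chair, were not computed.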